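Start with the ring of six reacting atoms at the saddle point of this step, and read it off the drawing: `C[CH:2]1O[CH:7]1[CH3:9].O=C[CH:6]=[O:8]>>C[CH:2](O[CH:7]=[CH2:9])[CH:6](C=O)[OH:8]`. The steps classed with this one are steps that start from two molecules, taken from a public data set and computed anew; they share one pattern of bonds with it: a carbon-carbon bond forms, a hydrogen-oxygen bond forms, a carbon-carbon bond breaks, a carbon-hydrogen bond breaks, a carbon-carbon single bond becomes a double bond and a carbon-oxygen double bond becomes a single bond. For the class it counts which bonds change and which of them share an atom, nothing else in the molecules; no member has more than 10 non-hydrogen atoms.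

At the saddle point those six atoms are C2, C6, O8, H9, C9 and C7, in that order round the ring. What are the molecules? You have `C[CH:2]1O[CH:7]1[CH3:9]`, an epoxide: a three-membered ring of C2, C7 and one oxygen. C2 bears a methyl group and a hydrogen. C7 bears a hydrogen and the methyl carbon C9. And the partner? That is glyoxal, `O=C[CH:6]=[O:8]`, two aldehyde groups joined carbon to carbon. C6 holds one hydrogen, the double bond to O8 and the other formyl group.

Which bonds change? C2-C6 forms and joins the two molecules. C7-C2 breaks, and that is the bond between the two carbons of the epoxide. C9-H9 breaks on the methyl group, and O8-H9 forms on the aldehyde oxygen. C7-C9 rises to a double bond, and C6-O8 drops to a single bond. What is new in the product, `C[CH:2](O[CH:7]=[CH2:9])[CH:6](C=O)[OH:8]`? You now have a vinyl ether, and C6 bears a hydroxyl group, its formyl group, one hydrogen and C2.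

The two barriers are taken from the separated molecules; one level serves throughout, B3LYP-D3(BJ)/def2-SVP in the gas phase, for geometries and harmonic frequencies too; in this class two molecules meet at the saddle point. The zero-point energy is the vibrational energy left at absolute zero; the saddle point's share less the starting point's is added to the electronic barrier. A correction of -1.6 kcal/mol leads from this step's barrier of 45.7 kcal/mol in electronic energy to 44.1 kcal/mol with zero-point energy. Among 48 steps of this class the correction runs from -3.6 kcal/mol to -0.9 kcal/mol in four cases of five, with -2.1 kcal/mol as its median; the step told here lies inside that range. With only the electronic barrier of a further step in hand: take off 2.1 kcal/mol, keep 1.5 kcal/mol as margin; at least four of five counted steps lay inside. Here: 45.7 kcal/mol less 2.1 kcal/mol leaves 43.6 kcal/mol, against 44.1 kcal/mol computed: 0.5 kcal/mol apart, inside the margin. B3LYP-D3(BJ)/def2-SVP puts this step's electronic barrier too low: on the same geometries ωB97M-V/def2-TZVP gives 54.6 kcal/mol.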